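In `Clc1cccc([C@@H:3]([C:6]#[CH:4])[O:2][CH:5]=[CH2:7])c1>>Clc1cccc([CH:3]=[C:6]=[CH:4][CH2:7][CH:5]=[O:2])c1`, the bond to be made is C7-C4 and the bond to be broken is O2-C3. The step drawn here, read from left to right, is a propargyl Claisen-type [3,3]-sigmatropic rearrangement to an allene.

What does the reactant hold at its reacting atoms? The reactant is `[CH:4]#[C:6][C@@H:3]([O:2][CH:5]=[CH2:7])c1cccc(Cl)c1`. Its one stereocentre is C3, which bears a hydrogen, an aryl ring, O2 and C6. The aryl ring is a phenyl ring with a chlorine meta to C3, and none of its bonds stands among those that change. C6 is the inner carbon of a triple bond, and the outer carbon of that bond, C4, bears one hydrogen. O2 is an ether oxygen linking C3 to a vinyl group, in which C5 bears one hydrogen and is double-bonded to C7, the methylene end.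

Where do the two ends of the new bond lie? C7 and C4 stand at the two ends of the chain C7, C5, O2, C3, C6, C4. At the saddle point these reacting atoms form a ring of six atoms.

What becomes of the other bonds in that chain? Four bonds change order, and none of these four is made or broken. C5-O2 rises to a double bond. C7-C5 drops to a single bond. C3-C6 rises to a double bond. C6-C4 drops from a triple to a double bond.

What does the product bear at its two ends? The product is `[O:2]=[CH:5][CH2:7][CH:4]=[C:6]=[CH:3]c1cccc(Cl)c1`, with an aldehyde at one end and an allene at the other. In the allene, C3 bears the aryl ring and its hydrogen, and C4 bears its hydrogen and the methylene carbon C7. The product is drawn with no stereocentre.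

Both barriers are electronic energies in the gas phase, counted from the reactant at its lowest located minimum, on geometries from B3LYP-D3(BJ)/def2-SVP. -1.8 kcal/mol: by so much this step's barrier moves from B3LYP-D3(BJ)/def2-SVP, 23.8 kcal/mol, to B3LYP-D3(BJ)/def2-TZVP, 22.0 kcal/mol. Over 112 steps of the class, computed alike, that change has a median of -1.1 kcal/mol; its middle eight tenths run from -1.8 kcal/mol to +0.3 kcal/mol: this step lies at the lower edge of that span. A next step of this class computed alike: its barrier at B3LYP-D3(BJ)/def2-SVP plus the class's median, give or take 1.4 kcal/mol, is what to expect at B3LYP-D3(BJ)/def2-TZVP: it held in eight of ten or more of these steps. On this step itself 23.8 kcal/mol with the median added gives 22.7 kcal/mol, 0.7 kcal/mol from the 22.0 kcal/mol at B3LYP-D3(BJ)/def2-TZVP: within that allowance.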